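In `C[C:2]1=[CH:5][C:7](=O)[C@:8]1(C)c1ccco1>>C/[C:2]([CH:5]=[C:7]=O)=[C:8](\C)c1ccco1` the bond C7-C8 has to break, C7-C5 and C2-C8 each rise to a double bond, and C5-C2 drops to a single bond. No new pair of atoms is joined. C7-C8 is the one bond lost, and the other three changes are changes of order between atoms already bonded to each other.

What kind of ring is being opened? The reactant is a cyclobutenone, and its four-membered ring holds C2, C5, C7 and C8. C2 carries a methyl group and is doubly bonded to C5, which bears the one ring hydrogen. C7 is the carbonyl carbon. C8 is the saturated ring carbon: it is bonded to C2 and C7, bears a methyl group and a furyl ring, and is the stereocentre of the reactant as drawn.

What is left once the ring is cut? Cutting C7-C8 leaves an open chain running C8, C2, C5, C7 and ending in the carbonyl oxygen. In the product C7 stands between C5 and that oxygen, with a double bond to each. This end of the chain is a ketene. At the other end C2 and C8 are doubly bonded, and the product is a vinylketene. C8 is no longer a stereocentre.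

Which parts of the molecule stay as they were? Each methyl group stays on its carbon, the hydrogen stays on C5, and the oxygen stays on C7. The furyl ring stays on C8, and its five-membered ring is untouched. As drawn, the two methyl groups of the product stand on the same side of C2-C8, and the furyl ring stands on the side of C5.

How high is the pass between these two structures?

Energies are electronic, at B3LYP-D3(BJ)/def2-SVP; the barrier is counted from the minimum at the reactant end of the path; each number in a solvent rests on single points at the gas-phase geometries and is set against the gas phase; 0.5 kcal/mol or less counts as about the same.

The calculation finds for this ring opening a barrier of 25.9 kcal/mol in the gas phase.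

With the conductor-like model, acetonitrile raises the barrier by 1.4 kcal/mol; toluene raises it by 0.7 kcal/mol.

With SMD, acetonitrile raises the barrier by 1.3 kcal/mol; toluene raises it by 0.8 kcal/mol.

Which of the two continuum models is used, the conductor-like one or SMD, moves the barrier by no more than 0.5 kcal/mol for either solvent.

The charges are IAO charges.

The labelled atoms are C2, C5, C7 and C8, the carbons of the ring as drawn, and at them C7-C8 breaks, C7-C5 and C2-C8 rise to double bonds, and C5-C2 drops to a single bond.

Signs aside, the labelled atoms bear 0.13 e more charge at the transition state than at the reactant end of the path.

Of every 100 steps computed alike whose labelled atoms bear over 0.10 e more charge, signs aside, at the transition state, acetonitrile in the conductor-like model lowers the barrier in 64, leaves it about the same in 21 and raises it in 15: this step is one of the 15 with the higher barrier; in SMD acetonitrile raises this step's barrier.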